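How high is the barrier when these two molecules add to each other, and what does the transition state look like?

On seeing the structures the forecaster thought that the acetyl group would draw electron density out of the triple bond and lower its empty orbital. The step drawn here, read from left to right, is a 1,3-dipolar cycloaddition of an azide to an alkyne. Partner A is `N#CC[N:7]=[N+:8]=[N-:5]`, which bears N5, N7 and N8, and partner B is `[CH:9]#[C:6]C(C)=O`, which bears C6 and C9.

Let us read the drawings before going on. In partner A, N7 carries the cyanomethyl group, N8 is the middle nitrogen, and N5 is the free end of the chain. In partner B, C9 bears a hydrogen and C6 bears the acetyl group. Now look at the ends. In the product N7 is joined to C9 and N5 is joined to C6, so a ring of five atoms closes: N5, N8, N7, C9 and C6. Two bonds form, N7-C9 and N5-C6.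

The forecaster reasoned that partner A would act mainly as the electron-rich partner. It judged that the addition would still demand considerable distortion of both linear partners. From these thoughts it inferred a single figure for the barrier above the complex of the two partners. The forecaster reasoned, mistakenly, that C6 would carry partial positive character from the ketone and that N5 would be the nucleophilic end of partner A; in fact the ketone makes the far carbon, C9, the electrophilic one, and the nucleophilic end of an azide is the substituted nitrogen, here N7. On that mistaken basis it expected N5-C6 to be the more advanced of the two new bonds and therefore the shorter one. It guessed a length for each. The forecaster reasoned that both new bonds would stay distant from their final lengths and that the energy released on closing the ring would pull the transition state toward the reactant side. It expected an early transition state.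

Now we can open the calculation, and a word on its conventions comes before any energy. Barriers are counted from the complex of the two partners; unless something else is named they are given in electronic energy, in the gas phase, at ωB97M-V/def2-TZVP//B3LYP-D3(BJ)/def2-SVP. The path runs in one stage. Among the frontier orbitals, the gap from the HOMO of partner A to the LUMO of partner B at B3LYP-D3(BJ)/def2-SVP, 6.1 eV, is larger than the gap from the HOMO of partner B to the LUMO of partner A at B3LYP-D3(BJ)/def2-SVP, 5.8 eV. The whole step comes with a -74.9 kcal/mol reaction energy in electronic energy between the minima at the two ends of the path at ωB97M-V/def2-TZVP//B3LYP-D3(BJ)/def2-SVP in the gas phase.

What does it cost to bring each partner into its shape at the saddle point? In the calculation, the electronic distortion energy of partner A at B3LYP-D3(BJ)/def2-SVP in the gas phase, 16.4 kcal/mol, is larger than that of partner B, 6.6 kcal/mol. Their contact brings an electronic interaction energy of -12.3 kcal/mol between the two distorted partners at the transition state at B3LYP-D3(BJ)/def2-SVP in the gas phase. Now the barrier itself, in two figures. A first figure for the climb is a barrier in electronic energy above the separated molecules at B3LYP-D3(BJ)/def2-SVP in the gas phase that comes to 10.8 kcal/mol. The figure that answers your question is a barrier in electronic energy above the complex of the two partners at ωB97M-V/def2-TZVP//B3LYP-D3(BJ)/def2-SVP in the gas phase that comes to 20.3 kcal/mol. The blind forecast of 17.0 kcal/mol for the barrier in electronic energy above the complex of the two partners at ωB97M-V/def2-TZVP//B3LYP-D3(BJ)/def2-SVP in the gas phase came out 3.3 kcal/mol too low.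

Next comes the geometry, one new bond at a time. At C9 the optimised structure has N7-C9 at 2.10 Å at the transition state. The forecast of 2.30 Å for N7-C9 came out 0.20 Å too long. At C6 the same structure has N5-C6 at 2.29 Å. The forecast of 2.15 Å for N5-C6 came out 0.14 Å too short, which counts as a hit. But the guess that N5-C6 would be the shorter, more advanced bond did not hold. The path ends with N7-C9 at 1.35 Å at the product end of the path and N5-C6 at 1.37 Å.

Two further measures help us look inside the saddle point. By bond order is meant the Wiberg bond order in the IAO basis, by charge the IAO charge, at B3LYP-D3(BJ)/def2-SVP. Between the partners, partner A has given up 0.04 e of charge at the transition state, and partner B has taken up 0.04 e of charge at the transition state. The new bonds stand at an N7-C9 bond order of 0.31 at the transition state and an N5-C6 bond order of 0.25. The bonds already present have an N7-N8 bond order of 1.41, an N8-N5 bond order of 2.19 and a C9-C6 bond order of 2.51. How far along the way are the new bonds? N7-C9 has covered 24% of the way to its product bond order, and N5-C6 has covered 19% of the way to its product bond order. The two forming bonds have made 22% of their change in bond order on average. On the look of the transition state: the blind forecast that the transition state would be early holds: this is an early transition state.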